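`CC(C)[C:9]#[N+:2][O-:4].CC[C:3]#[C:7]C`

The ring in which the bonds change has five atoms at the saddle point, C9, N2 and O4 from one molecule and C3 and C7 from the other, in the reaction `CC(C)[C:9]#[N+:2][O-:4].CC[C:3]#[C:7]C>>CC[c:3]1[o:4][n:2][c:9](C(C)C)[c:7]1C`. In `CC(C)[C:9]#[N+:2][O-:4]` the carbon C9 carries the isopropyl group and is triply bonded to N2, which bears a formal positive charge and is joined to O4, which bears a formal negative charge. In `CC[C:3]#[C:7]C` a triple bond joins C3, which carries the ethyl group, to C7, which carries the methyl group. Two bonds form, C9-C7 and O4-C3, and the five-membered ring of `CC[c:3]1[o:4][n:2][c:9](C(C)C)[c:7]1C` closes with the ethyl group on C3, the methyl group on C7 and the isopropyl group on C9. The step drawn here, read from left to right, is a 1,3-dipolar cycloaddition of a nitrile oxide to an alkyne.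

The saddle point and the minima on both sides were optimised at B3LYP-D3(BJ)/def2-SVP, and every other level here is a single point on those structures. How high does the saddle point stand above the separated molecules at that level, and what do the other levels give on the same structures? How far does each of them lie from the geometry's own level?

What follows is electronic energy at B3LYP-D3(BJ)/def2-SVP in the gas phase, with each barrier counted from the separated molecules, wherever nothing else is named. The step carries a barrier of 12.6 kcal/mol above the separated molecules, in electronic energy at B3LYP-D3(BJ)/def2-SVP in the gas phase. Taking the dispersion term away from the geometry's own level, the same structures give a barrier of 19.6 kcal/mol above the separated molecules, in electronic energy at B3LYP/def2-SVP//B3LYP-D3(BJ)/def2-SVP in the gas phase. On the basis set of the optimisation, a second functional gives a barrier of 16.5 kcal/mol above the separated molecules, in electronic energy at ωB97X-D/def2-SVP//B3LYP-D3(BJ)/def2-SVP in the gas phase. A change of both functional and basis set brings a barrier of 15.4 kcal/mol above the separated molecules, in electronic energy at PBE0-D3(BJ)/def2-TZVP//B3LYP-D3(BJ)/def2-SVP in the gas phase. Another change of both leads to a barrier of 18.1 kcal/mol above the separated molecules, in electronic energy at M06-2X/6-311+G(d,p)//B3LYP-D3(BJ)/def2-SVP in the gas phase.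

The energy of the whole step comes next, from `CC(C)C#[N+][O-]` and `CC#CCC` to `CCc1onc(C(C)C)c1C`, in the same order of levels. The level of the optimisation assigns the step a -79.6 kcal/mol reaction energy between the separate, relaxed molecules of the two sides, in electronic energy at B3LYP-D3(BJ)/def2-SVP in the gas phase. Taking the dispersion term away yields a -71.9 kcal/mol reaction energy between the separate, relaxed molecules of the two sides, in electronic energy at B3LYP/def2-SVP//B3LYP-D3(BJ)/def2-SVP in the gas phase. The second functional on the same basis set returns a -85.6 kcal/mol reaction energy between the separate, relaxed molecules of the two sides, in electronic energy at ωB97X-D/def2-SVP//B3LYP-D3(BJ)/def2-SVP in the gas phase. The next level returns a -82.3 kcal/mol reaction energy between the separate, relaxed molecules of the two sides, in electronic energy at PBE0-D3(BJ)/def2-TZVP//B3LYP-D3(BJ)/def2-SVP in the gas phase, and the remaining one returns a -79.2 kcal/mol reaction energy between the separate, relaxed molecules of the two sides, in electronic energy at M06-2X/6-311+G(d,p)//B3LYP-D3(BJ)/def2-SVP in the gas phase.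

The barriers now stand beside the geometry's own level, and the dispersion term comes up for the opening comparison. At B3LYP-D3(BJ)/def2-SVP, in electronic energy, the D3(BJ) dispersion term lowers the barrier, counted from the separated molecules, by 7.0 kcal/mol. For the level on the same basis set, set against B3LYP-D3(BJ)/def2-SVP, ωB97X-D/def2-SVP//B3LYP-D3(BJ)/def2-SVP raises the barrier, counted from the separated molecules, by 3.9 kcal/mol; both barriers are in electronic energy in the gas phase. Turning to the level with a change of both, set against B3LYP-D3(BJ)/def2-SVP, PBE0-D3(BJ)/def2-TZVP//B3LYP-D3(BJ)/def2-SVP raises the barrier, counted from the separated molecules, by 2.8 kcal/mol; both barriers are in electronic energy in the gas phase. For the remaining level, set against B3LYP-D3(BJ)/def2-SVP, M06-2X/6-311+G(d,p)//B3LYP-D3(BJ)/def2-SVP raises the barrier, counted from the separated molecules, by 5.5 kcal/mol; both barriers are in electronic energy in the gas phase.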